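`CC(=O)[C:9]#[N+:6][O-:2].CC(=O)N(C)[CH:3]=[CH2:5]`

Which bonds have to be made, and which broken, among the labelled atoms C9, N6, O2, C3 and C5 of `CC(=O)[C:9]#[N+:6][O-:2].CC(=O)N(C)[CH:3]=[CH2:5]>>CC(=O)N(C)[C@@H:3]1[C:9](C(C)=O)=[N:6][O:2][CH2:5]1`? As drawn, from left to right, this step is a 1,3-dipolar cycloaddition of a nitrile oxide to an alkene.

Two bonds form, C9-C3 and O2-C5, and none breaks. C9-N6 drops from a triple to a double bond, and C3-C5 drops to a single bond.

What does the nitrile oxide `CC(=O)[C:9]#[N+:6][O-:2]` bring? Its three reacting atoms stand in a chain: C9, N6, O2. C9 carries an acetyl group and has a triple bond to N6. N6 bears a formal positive charge and O2 a formal negative charge.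

What does the alkene `[CH2:5]=[CH:3]N(C)C(C)=O` bring? Its reacting atoms are the two carbons of the vinyl group. C3 bears one hydrogen and the amide nitrogen, and C5 is a methylene end with two hydrogens and no other substituent. The amide nitrogen carries a methyl group and an acetyl group, and it has no hydrogen.

Which end of the alkene meets which end of the chain? As drawn, the carbon end C9 bonds to C3, the carbon that bears the nitrogen, and the oxygen end O2 bonds to the methylene end C5.

What is new in `CC(=O)[C:9]1=[N:6][O:2][CH2:5][C@@H:3]1N(C)C(C)=O`? The two new bonds close a five-membered ring of O2, N6, C9, C3 and C5, with a double bond between C9 and N6 and no formal charge on N6 or O2. C9 still bears its acetyl group, and C3 is a stereocentre as drawn, with its hydrogen and the amide nitrogen.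

Counted from the separated molecules: electronic energies, gas phase, geometries from B3LYP-D3(BJ)/def2-SVP throughout. This step's barrier is 19.4 kcal/mol at M06-2X/def2-TZVP and 16.1 kcal/mol at ωB97M-V/def2-TZVP: it moves by -3.3 kcal/mol. Its class, 1,453 steps computed alike, has a median of -3.1 kcal/mol for that change, with eight of ten from -3.7 kcal/mol to -2.2 kcal/mol: this step lies inside that span. What to allow for on a next step of this class computed alike: 0.9 kcal/mol around the barrier at M06-2X/def2-TZVP with the class's median added, as in eight of ten or more of these steps. On this step itself 19.4 kcal/mol with the median added gives 16.3 kcal/mol, 0.2 kcal/mol from the 16.1 kcal/mol at ωB97M-V/def2-TZVP: within that allowance.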